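Reading `c1coc(C/[C:2](=[O+:7]/[O-:8])[CH2:3]c2ccco2)c1>>c1coc(C/[C:2]([O:7][OH:8])=[CH:3]\c2ccco2)c1`, the bonds to deal with are H3-O8, which forms, and H3-C3, which breaks. As drawn, from left to right, this step is a 1,4-shift of a hydrogen from the syn alkyl group of a carbonyl oxide to its end oxygen. The reactant is a carbonyl oxide. Its central carbon, C2, carries a double bond to O7, and O7 is joined in turn to the end oxygen, O8. The formal charges sit on those two oxygens: plus on O7, minus on O8. Besides O7, C2 bears two carbon groups that are drawn alike, each a methylene carbon with a furan ring on it. One of these methylene carbons is labelled C3. It is attached to C2, to the furan ring through the ring carbon next to the ring oxygen, and to two hydrogens, of which the one that moves is called H3. H3 starts on C3 and ends on O8, and the atoms between those two ends are C2 and O7, giving the chain C3, C2, O7, O8. With H3 gone from C3, C3-C2 rises to a double bond and C2-O7 drops to a single bond. The product is a vinyl hydroperoxide with no formal charges: O8 now bears the former H3, O7 links O8 to C2, and C3 bears one hydrogen beside its furan ring. In this class one molecule passes through the saddle point; level, geometries and harmonic frequencies: B3LYP-D3(BJ)/def2-SVP; an ideal gas, 298.15 K, 1 atm; barriers count from the reactant at its lowest located minimum. Three terms lead from the electronic barrier to the free energy of activation: zero-point energy, thermal enthalpy, and minus the temperature times the entropy, each as a change. This step's barrier: 13.8 kcal/mol in electronic energy, 10.8 kcal/mol in free energy; the correction is -3.0 kcal/mol. Taken alone the entropy term amounts to -0.2 kcal/mol; with one molecule, translation is kept and rotation nearly so, and what changes is vibration. 52 steps of the class are counted: their median correction is -2.5 kcal/mol, and four of five run from -3.5 kcal/mol to -2.1 kcal/mol; this step's correction lies inside that range. A margin of 1.0 kcal/mol around the electronic barrier less 2.5 kcal/mol took in at least four in five of these steps: keep it for a further step. What the median correction gives here, 11.3 kcal/mol, misses the computed 10.8 kcal/mol by 0.5 kcal/mol: inside the margin.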